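`C[C:1]1=[C:2](C(F)F)[CH2:5][O:9][S@@:7](=O)[CH2:3]1`

Notes to self: one saddle point, several barriers. The ring to watch has six members as drawn: C1, C2, C5, O9, S7 and C3, closed up in `C[C:1]1=[C:2](C(F)F)[CH2:5][O:9][S@@:7](=O)[CH2:3]1`. C1 carries the methyl group, C2 carries the difluoromethyl group, and C3 and C5 are both methylene carbons. S7 also holds an oxygen outside the ring, which stays on sulfur throughout. The whole step as drawn is `C[C:1]1=[C:2](C(F)F)[CH2:5][O:9][S@@:7](=O)[CH2:3]1>>C[C:1]([C:2](C(F)F)=[CH2:5])=[CH2:3].O=[S:7]=[O:9]`.

As drawn, from left to right, this step is a retro-hetero-Diels-Alder loss of sulfur dioxide from a sultine to a diene.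

Reading across the arrow, C3-S7 breaks and C5-O9 breaks. Those are the two bonds lost. C3-C1 rises to a double bond, and so does C2-C5, while C1-C2 drops to a single bond. O9-S7 gains double-bond character as well. At the transition state the reacting atoms form a ring of six atoms, exo.

Three things are open for me here. How high is the saddle point? What becomes of that number when the kind of energy changes? And from which minimum does the count begin?

What follows is electronic energy at ωB97M-V/def2-TZVP on geometries from B3LYP-D3(BJ)/def2-SVP in the gas phase, with each barrier counted from the reactant at its lowest located minimum, wherever nothing else is named. On that footing the calculation gives a barrier of 26.0 kcal/mol at ωB97M-V/def2-TZVP//B3LYP-D3(BJ)/def2-SVP in the gas phase, in electronic energy, above the reactant at its lowest located minimum.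

Now the kinds of energy, one at a time. With zero-point energy included, the step has a barrier of 24.2 kcal/mol at ωB97M-V/def2-TZVP//B3LYP-D3(BJ)/def2-SVP in the gas phase, in electronic energy with zero-point energy, above the reactant at its lowest located minimum. Enthalpy comes next, with a barrier of 24.3 kcal/mol at ωB97M-V/def2-TZVP//B3LYP-D3(BJ)/def2-SVP in the gas phase, in enthalpy, above the reactant at its lowest located minimum. Harmonic free energy brings a barrier of 24.4 kcal/mol at ωB97M-V/def2-TZVP//B3LYP-D3(BJ)/def2-SVP in the gas phase, in free energy (harmonic, 1 atm), above the reactant at its lowest located minimum. Read as a shift, going from electronic energy to free energy (harmonic, 1 atm) at B3LYP-D3(BJ)/def2-SVP in the gas phase lowers the barrier, counted from the reactant at its lowest located minimum, by 1.6 kcal/mol.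

The treatment of low modes after Grimme gives each vibration an entropy between that of a harmonic oscillator and that of a free rotor, the softer the vibration the closer to the rotor, while zero-point energy and enthalpy stay harmonic. With that treatment the step has a barrier of 24.2 kcal/mol at ωB97M-V/def2-TZVP//B3LYP-D3(BJ)/def2-SVP in the gas phase, in free energy (low modes after Grimme, 1 atm), above the reactant at its lowest located minimum.

The standard state is the last setting to change. The harmonic route then has a barrier of 24.4 kcal/mol at ωB97M-V/def2-TZVP//B3LYP-D3(BJ)/def2-SVP in the gas phase, in free energy (harmonic, 1 M), above the reactant at its lowest located minimum. The route with treated low modes has a barrier of 24.2 kcal/mol at ωB97M-V/def2-TZVP//B3LYP-D3(BJ)/def2-SVP in the gas phase, in free energy (low modes after Grimme, 1 M), above the reactant at its lowest located minimum.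

Next, the starting point of the count. One molecule enters this step, so there are no separated partners and no complex to compare. The path does begin at a minimum of its own, though. The calculation places a barrier of 23.4 kcal/mol at ωB97M-V/def2-TZVP//B3LYP-D3(BJ)/def2-SVP in the gas phase, in electronic energy, above the minimum at the reactant end of the path.

Where does the step lead? The products are the diene `C=C(C)C(=C)C(F)F` and sulfur dioxide `O=S=O`.

The path has a 2.1 kcal/mol reaction energy at ωB97M-V/def2-TZVP//B3LYP-D3(BJ)/def2-SVP in the gas phase, in electronic energy, between the minima at the two ends of the path.

It also has a 4.6 kcal/mol reaction energy at B3LYP-D3(BJ)/def2-SVP in the gas phase, in electronic energy, between the minima at the two ends of the path.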